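`c1ccc([C@H:8]2[CH:4]=[C:1](c3ccco3)[CH2:3][N:5]=[N:9]2)cc1`

Start with the ring, and tell me what sits on it. You have six ring atoms. C8 carries a phenyl group and one hydrogen. C1 carries a furyl group. C3 is a methylene, and C4 bears only a hydrogen and is double-bonded to C1. N5 and N9 are joined by a double bond, with N5 tied to C3 and N9 tied to C8. Here is the reaction as drawn: `c1ccc([C@H:8]2[CH:4]=[C:1](c3ccco3)[CH2:3][N:5]=[N:9]2)cc1>>c1ccc(/[CH:8]=[CH:4]\[C:1](c2ccco2)=[CH2:3])cc1.[N:5]#[N:9]`. The step drawn here, read from left to right, is a retro-Diels-Alder loss of dinitrogen from a 3,6-dihydropyridazine to a diene.

What has to change? Two bonds break: C3-N5 and C8-N9. N5 and N9 leave as dinitrogen. In the carbon chain, C3-C1 rises to a double bond, C4-C8 rises to a double bond and C1-C4 drops to a single bond. The phenyl group stays on C8 and the furyl group stays on C1, so both end up on the new diene.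

How hard should that be? The forecaster reasoned that the barrier would come mostly from partly breaking two carbon-nitrogen single bonds before the gain of the nitrogen triple bond and the diene had matured. It argued that the phenyl and furyl groups should lower the barrier by delocalizing the developing pi system. And the energy released? The forecaster expected the stability of free dinitrogen and a conjugated aryl-substituted diene to outweigh the loss of two carbon-nitrogen single bonds and an azo double bond.

Now you need a convention. Unless something else is named, an energy here is an electronic energy at ωB97M-V/def2-TZVP on geometries from B3LYP-D3(BJ)/def2-SVP in the gas phase, and a barrier is counted from the reactant at its lowest located minimum.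

So how high is the climb? The calculation gives a 15.7 kcal/mol barrier in electronic energy above the reactant at its lowest located minimum at ωB97M-V/def2-TZVP//B3LYP-D3(BJ)/def2-SVP in the gas phase. The blind forecast of 29.0 kcal/mol for the barrier in electronic energy above the reactant at its lowest located minimum at ωB97M-V/def2-TZVP//B3LYP-D3(BJ)/def2-SVP in the gas phase lies 13.3 kcal/mol over the calculated value.

What happens if you keep the structures and change the method? With the saddle point and the minima on both sides kept as optimised at B3LYP-D3(BJ)/def2-SVP, the barrier in electronic energy above the reactant at its lowest located minimum in the gas phase comes to 9.7 kcal/mol at B3LYP-D3(BJ)/def2-SVP, 10.8 kcal/mol at B3LYP/6-31G(d), 13.7 kcal/mol at M06-2X/6-311+G(d,p) and 15.7 kcal/mol at ωB97M-V/def2-TZVP. Read one of these as a shift: set against B3LYP-D3(BJ)/def2-SVP, M06-2X/6-311+G(d,p)//B3LYP-D3(BJ)/def2-SVP raises the barrier, counted from the reactant at its lowest located minimum, by 4.0 kcal/mol, both in electronic energy in the gas phase.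

Last comes the medium, and you can take it one solvent at a time. Going from the gas phase to a conductor-like polarizable continuum model of toluene at B3LYP-D3(BJ)/def2-SVP, in electronic energy, raises the barrier, counted from the reactant at its lowest located minimum, by 1.7 kcal/mol, and going from the gas phase to the SMD (solvation model based on density) continuum model of toluene at B3LYP-D3(BJ)/def2-SVP, in electronic energy, raises the barrier, counted from the reactant at its lowest located minimum, by 2.0 kcal/mol. Now change the solvent. Going from the gas phase to a conductor-like polarizable continuum model of acetonitrile at B3LYP-D3(BJ)/def2-SVP, in electronic energy, raises the barrier, counted from the reactant at its lowest located minimum, by 3.0 kcal/mol, and going from the gas phase to the SMD (solvation model based on density) continuum model of acetonitrile at B3LYP-D3(BJ)/def2-SVP, in electronic energy, raises the barrier, counted from the reactant at its lowest located minimum, by 3.9 kcal/mol.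

Where does the step lead? The path ends with a -37.8 kcal/mol reaction energy in electronic energy between the minima at the two ends of the path at ωB97M-V/def2-TZVP//B3LYP-D3(BJ)/def2-SVP in the gas phase. The same path has a -33.2 kcal/mol reaction energy in electronic energy between the minima at the two ends of the path at B3LYP-D3(BJ)/def2-SVP in the gas phase. The step also has a -35.0 kcal/mol reaction energy in electronic energy between the separate, relaxed molecules of the two sides at ωB97M-V/def2-TZVP//B3LYP-D3(BJ)/def2-SVP in the gas phase. The blind forecast of -50.0 kcal/mol for the reaction energy in electronic energy between the separate, relaxed molecules of the two sides at ωB97M-V/def2-TZVP//B3LYP-D3(BJ)/def2-SVP in the gas phase lies 15.0 kcal/mol under the calculated value.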